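Which groups sit on the reacting atoms of `C=C[C:8](C(=O)OC)=[N+:9]=[N-:2].c1coc(C[C:7]#[CH:5])n1>>C=C[C@:8]1(C(=O)OC)[N:9]=[N:2][C:7](Cc2ncco2)=[CH:5]1`? C8 carries a vinyl group and the ester group, and it belongs to the diazo unit C8, N9, N2. C7 carries a methylene group linked to the oxazole ring, and C5 is the terminal alkyne carbon with its hydrogen.

Which bonds must form? C8-C5 and N2-C7 are the new bonds, and they close a five-membered ring of C8, N9, N2, C7 and C5. The step drawn here, read from left to right, is a 1,3-dipolar cycloaddition of a diazo compound to an alkyne.

What would one expect from these structures? The forecaster reasoned that the ester and vinyl groups would delocalize the negative charge on C8 and leave a rather electron-poor dipole. It judged the alkyne an essentially unactivated partner with only a methylene-linked oxazole on it. It expected neither electronic match to be strong, so the barrier should gain no help from either. The forecaster reasoned that two new sigma bonds should outweigh the loss of one alkyne pi bond and the delocalized dipole, so the step should run downhill. It expected the quaternary C8 to bar tautomerization in this step, and it expected a product that should release less than a ring able to tautomerize.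

How high is the climb? Unless something else is named, barriers are counted from the separated molecules and given in electronic energy, in the gas phase, at ωB97M-V/def2-TZVP//B3LYP-D3(BJ)/def2-SVP. The calculation arrives at a 19.2 kcal/mol barrier above the separated molecules, in electronic energy at ωB97M-V/def2-TZVP//B3LYP-D3(BJ)/def2-SVP in the gas phase. The blind forecast of 18.5 kcal/mol for the barrier in electronic energy above the separated molecules at ωB97M-V/def2-TZVP//B3LYP-D3(BJ)/def2-SVP in the gas phase was 0.7 kcal/mol too low, which counts as a hit.

Does that number depend on the level? Level after level on the same structures (the saddle point and the minima on both sides, from B3LYP-D3(BJ)/def2-SVP), the barrier in electronic energy above the separated molecules in the gas phase reads 15.3 kcal/mol at B3LYP-D3(BJ)/def2-SVP, 20.9 kcal/mol at B3LYP/6-31G(d), 18.1 kcal/mol at B3LYP-D3(BJ)/def2-TZVP, 14.6 kcal/mol at PBE0-D3(BJ)/def2-SVP and 19.2 kcal/mol at ωB97M-V/def2-TZVP.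

How far does each level stand from the one that made the geometries? To begin, with B3LYP-D3(BJ)/def2-SVP as the reference, B3LYP/6-31G(d)//B3LYP-D3(BJ)/def2-SVP gives a barrier, counted from the separated molecules, that is 5.6 kcal/mol higher, in electronic energy in the gas phase. Next in line, with B3LYP-D3(BJ)/def2-SVP as the reference, B3LYP-D3(BJ)/def2-TZVP//B3LYP-D3(BJ)/def2-SVP gives a barrier, counted from the separated molecules, that is 2.8 kcal/mol higher, in electronic energy in the gas phase. The third comparison closes the set: with B3LYP-D3(BJ)/def2-SVP as the reference, PBE0-D3(BJ)/def2-SVP//B3LYP-D3(BJ)/def2-SVP moves the barrier, counted from the separated molecules, by no more than 0.7 kcal/mol, in electronic energy in the gas phase: the two values count as about the same.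

Does a continuum medium move the barrier? The calculation covers three continuum models. Taking them one at a time, the barrier, counted from the separated molecules, rises by 1.8 kcal/mol on the way from the gas phase into a conductor-like polarizable continuum model of acetonitrile, at B3LYP-D3(BJ)/def2-SVP, in electronic energy. Next, the barrier, counted from the separated molecules, rises by 1.2 kcal/mol on the way from the gas phase into the SMD (solvation model based on density) continuum model of acetonitrile, at B3LYP-D3(BJ)/def2-SVP, in electronic energy. Last, the barrier, counted from the separated molecules, moves by 0.6 kcal/mol on the way from the gas phase into the SMD (solvation model based on density) continuum model of toluene, at B3LYP-D3(BJ)/def2-SVP, in electronic energy: the two values count as about the same.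

Where does the step lead? The calculation arrives at a reaction energy that comes to -45.2 kcal/mol between the separate, relaxed molecules of the two sides, in electronic energy at ωB97M-V/def2-TZVP//B3LYP-D3(BJ)/def2-SVP in the gas phase. The blind forecast of -35.0 kcal/mol for the reaction energy in electronic energy between the separate, relaxed molecules of the two sides at ωB97M-V/def2-TZVP//B3LYP-D3(BJ)/def2-SVP in the gas phase was 10.2 kcal/mol too high. The path shows a reaction energy that comes to -38.4 kcal/mol between the minima at the two ends of the path, in electronic energy at ωB97M-V/def2-TZVP//B3LYP-D3(BJ)/def2-SVP in the gas phase. The same pair of minima has a reaction energy that comes to -31.6 kcal/mol between the minima at the two ends of the path, in electronic energy at B3LYP-D3(BJ)/def2-SVP in the gas phase.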